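Which bonds have to be made and broken in `CC(C)C[C@H:7](C)[C:9](=O)[CH:1]=[N+:8]=[N-:3]>>CC(C)C[C@H:7](C)[CH:1]=[C:9]=O.[N:8]#[N:3]`: is C7-C1 new, and are C7-C9 and C1-N8 gone?

As drawn, from left to right, this step is a Wolff rearrangement.

Read from the labels, C7-C1 forms, while C7-C9 and C1-N8 break. The left side holds a single molecule, a diazo ketone. Its carbonyl carbon C9 is joined to C7 on one side and to the diazo carbon C1 on the other. C1 bears one hydrogen and a double bond to N8, and N8 is double-bonded to the terminal N3. N8 carries a formal positive charge and N3 a formal negative charge. C7 is a stereocentre with a hydrogen, a methyl group and an isobutyl group.

The right side holds two molecules. One is a ketene, in which C1 stands between C7 and C9, and C9-C1 rises to a double bond. C9 now has two double bonds, one to C1 and one to oxygen. The other molecule is dinitrogen, made of N8 and N3 alone, with a triple bond between them where the left side draws a double bond. Both product molecules are drawn free of formal charges.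

The class is one in which one molecule becomes two; each reaction energy is the difference between the separate, relaxed molecules of the two sides: what the product side has, less what the reactant side has; energies, geometries and harmonic frequencies alike come from B3LYP-D3(BJ)/def2-SVP, gas phase. This step has an electronic reaction energy of -21.9 kcal/mol; with zero-point energy it stands at -25.0 kcal/mol: a correction of -3.1 kcal/mol. Zero-point energy is what vibrations hold even at absolute zero; two molecules made from one have fewer vibrations together than the one had. Leaving the class aside and counting all 8,144 computed steps in which one molecule becomes two, none larger than 24 non-hydrogen atoms, the correction has a median of -3.8 kcal/mol, and four in five lie between -5.0 kcal/mol and -2.4 kcal/mol; a step of an unknown class can go by this: take 3.8 kcal/mol off its electronic reaction energy, give or take 1.4 kcal/mol. Narrowed to this class (110 counted steps) the median correction is -2.9 kcal/mol and four in five fall between -3.0 kcal/mol and -2.7 kcal/mol; this step's own correction lies under that range. The reaction energy with zero-point energy of a further step of this class is estimated by its electronic reaction energy less 2.9 kcal/mol, the margin being 0.2 kcal/mol (how far that range reaches from its median); the margins told here describe the correction's spread, not the reaction energy's accuracy. For this step the coarser estimate is -25.7 kcal/mol, the computed value -25.0 kcal/mol: 0.7 kcal/mol away, inside the coarser rule's margin of 1.4 kcal/mol. With the class known, -21.9 kcal/mol less 2.9 kcal/mol comes to -24.8 kcal/mol, which leaves 0.2 kcal/mol to the computed -25.0 kcal/mol, inside the class's margin of 0.2 kcal/mol; of the two the class's rule lands nearer; a step beyond the end of the class's range that lies nearer the median can still lie inside the class's margin, which is that range's longer side. This step's electronic reaction energy is better taken from ωB97M-V/def2-TZVP, which on the same geometries gives -34.3 kcal/mol.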